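`C/[N+:4]([O-:9])=[CH:2]/c1ccccc1Cl.[CH:3]#[CH:7]`

At the reactant end of the path there are two separate molecules, and every reacting atom carries a label. In the first, a chain of three atoms runs O9, N4, C2: O9 bears the formal negative charge, N4 bears the formal positive charge and a methyl group, and C2 is double-bonded to N4 and holds one hydrogen and a benzene ring with a chlorine next to the point of attachment. The second molecule is ethyne, whose two carbons, C3 and C7, share a triple bond and hold one hydrogen each. The reaction as drawn is `C/[N+:4]([O-:9])=[CH:2]/c1ccccc1Cl.[CH:3]#[CH:7]>>C[N:4]1[O:9][CH:7]=[CH:3][C@H:2]1c1ccccc1Cl`. As drawn, from left to right, this step is a 1,3-dipolar cycloaddition of a nitrone to an alkyne.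

Reading the two sides against each other gives the changes. Two bonds form: C2-C3 and O9-C7. C2-N4 drops to a single bond and C3-C7 drops to a double bond. The product holds a ring of five atoms, in the sequence N4, O9, C7, C3, C2, with the methyl group still on N4 and the chlorinated ring still on C2. The formal charges on N4 and O9 are gone.

The atoms to watch are C2 and C3, and O9 and C7. Numbers along the path need a convention: energies are given in electronic energy at B3LYP-D3(BJ)/def2-SVP in the gas phase and a barrier is counted from the complex of the two partners, unless something else is named. For the bonds, the charges are IAO charges and the bond orders are of Wiberg's kind, in the IAO basis. Where do these four atoms stand near the start of the stretch in which the bonds change? Once 2% of the stretch of the path in which the bonds change lies behind, the electronic energy at B3LYP-D3(BJ)/def2-SVP in the gas phase has come to 7.8 kcal/mol above the complex of the two partners; C2-C3 measures 2.63 Å (bond order 0.06), O9-C7 measures 2.46 Å (0.07).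

How high is the transition state? The calculation finds a 17.4 kcal/mol barrier in electronic energy above the complex of the two partners at B3LYP-D3(BJ)/def2-SVP in the gas phase. Right beside it stands a 19.5 kcal/mol barrier in electronic energy above the complex of the two partners at ωB97M-V/def2-TZVP//B3LYP-D3(BJ)/def2-SVP in the gas phase.

Where does the transition state lie? The transition state lies at 40% of the stretch of the path in which the bonds change.

How far have the two forming bonds come there? The two forming bonds have made 33% of their change in bond order at the transition state, on average: by that measure (under 40% early, over 60% late) it is early; where it lies on the way, in per cent of the stretch, is another measure. The path runs in one stage.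

On the product side of the transition state, where do C2-C3 and O9-C7 stand, and how much energy is still to go? Once 74% of the stretch of the path in which the bonds change lies behind, the electronic energy at B3LYP-D3(BJ)/def2-SVP in the gas phase has come to 3.0 kcal/mol below the complex of the two partners; C2-C3 measures 1.82 Å (bond order 0.78), O9-C7 measures 1.73 Å (0.77). At 74% of that stretch the path is not yet at its end: the energy there lies 36.1 kcal/mol above the minimum at the product end of the path. In the calculation the step has a -39.1 kcal/mol reaction energy in electronic energy between the minima at the two ends of the path at B3LYP-D3(BJ)/def2-SVP in the gas phase.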